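Two groups sit on the reacting atoms of this pair. In `CC[CH:9]=[N+:3]=[N-:8].C1CC1[C:7]#[CH:4]>>CC[C@H:9]1[N:3]=[N:8][C:7](C2CC2)=[CH:4]1` an ethyl group stands on C9, the carbon of the diazo unit, and a cyclopropyl group stands on C7, the internal carbon of the alkyne, while C4 carries a hydrogen. The second member, `CC(=O)[CH:9]=[N+:3]=[N-:8].C1CC1[C:7]#[CH:4]>>CC(=O)[C@@H:9]1[N:3]=[N:8][C:7](C2CC2)=[CH:4]1`, has the same alkyne and an acetyl group on C9 in place of the ethyl group. The one change thus sits directly on an atom that gains a bond. As drawn, C9-C4 forms and N8-C7 forms in the same step, closing a ring of five atoms. C9-N3, drawn double in the diazo unit, drops to a single bond in the product, and C4-C7, drawn triple in the alkyne, stands as a double bond there.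

The forecaster reasoned that the comparison would rest on the group on C9. It pictured the ethyl member as an electron-rich dipole with a high-lying filled orbital and a poorly stabilized ground state. The acetyl group was expected to delocalize the negative charge of the dipole onto oxygen and to stabilize the reactant. The forecaster argued that part of this stabilization would be given up on the way to the transition state. An electron-poor dipole meeting this alkyne should find neither frontier interaction strong. The forecaster expected the ethyl member to have the lower barrier, and it guessed a figure for the gap.

Energies are given in electronic energy at ωB97M-V/def2-TZVP//B3LYP-D3(BJ)/def2-SVP in the gas phase and a barrier is counted from the separated molecules, unless something else is named. On the direction of the effect, the blind forecast that the ethyl member would have the lower barrier holds: the barrier in electronic energy above the separated molecules at ωB97M-V/def2-TZVP//B3LYP-D3(BJ)/def2-SVP in the gas phase for the acetyl member, 18.2 kcal/mol, is higher than that for the ethyl member, 14.5 kcal/mol. The blind forecast of 5.0 kcal/mol for the gap by which the ethyl member would lie below the other, both barriers taken in electronic energy above the separated molecules at ωB97M-V/def2-TZVP//B3LYP-D3(BJ)/def2-SVP in the gas phase, came out 1.3 kcal/mol too large, which counts as a hit. In the calculation, the barrier in electronic energy above the separated molecules at ωB97M-V/def2-TZVP//B3LYP-D3(BJ)/def2-SVP in the gas phase of the ethyl member lies 3.7 kcal/mol below that of the acetyl member. For comparison, the barrier in electronic energy above the separated molecules at B3LYP-D3(BJ)/def2-SVP in the gas phase for the acetyl member, 14.8 kcal/mol, is higher than that for the ethyl member, 11.3 kcal/mol.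

What do the two transition states look like? Charges are IAO charges and bond orders are Wiberg bond orders in the IAO basis, at B3LYP-D3(BJ)/def2-SVP. The transition state is early in both members. The reacting atoms form a ring of five atoms in each member, and the acetyl member's transition state is s-trans, with the oxygen of the carbonyl group on the side of its bond to C9 away from the double bond C9-N3.

The group that varies stands on C9. The bond to ask about next is C9-C4. The optimised structures have C9-C4 at 2.23 Å at the transition state of the ethyl member and C9-C4 at 2.20 Å at the transition state of the acetyl member. At the other forming bond, N8-C7 at the transition state of the ethyl member, 2.40 Å, is longer than that bond at the transition state of the acetyl member, 2.29 Å.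

Next come the charges on the two atoms of the diazo unit that take up the new bonds. The charge on C9 at the transition state of the ethyl member, -0.13 e, is more positive than that at the transition state of the acetyl member, -0.16 e, and the charge on N8 at the transition state of the acetyl member, -0.08 e, is more positive than that at the transition state of the ethyl member, -0.11 e. On the alkyne side, the two members are about the same in the charge on C4 and the charge on C7, all at the transition state.

The step ends at the ring product, and the reaction energy in electronic energy between the separate, relaxed molecules of the two sides at ωB97M-V/def2-TZVP//B3LYP-D3(BJ)/def2-SVP in the gas phase for the acetyl member, -49.1 kcal/mol, is higher than that for the ethyl member, -58.8 kcal/mol.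

Does the barrier go along with the N8-C7 distance at the transition state?

In this pair the lower barrier in electronic energy above the separated molecules at ωB97M-V/def2-TZVP//B3LYP-D3(BJ)/def2-SVP in the gas phase goes with the longer N8-C7 distance at the transition state.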